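`[H]/[N:8]=[C:1](\C)C/[CH:2]=[N:4]/[CH3:6]`

The bonds of this step change inside a ring of six atoms at the transition state, C1, C2, N4, C6, H6 and N8, and the step as drawn is `[H]/[N:8]=[C:1](\C)C/[CH:2]=[N:4]/[CH3:6]>>C[C:1]1([NH2:8])C[CH:2]1[N:4]=[CH2:6]`. Reading the left side: N8 carries one hydrogen and is double-bonded to C1, which also carries a methyl group. A methylene carbon links C1 to C2, C2 is double-bonded to N4, and N4 carries the methyl carbon C6, with H6 as one of its three hydrogens. On the right, C1 and C2 are joined, so with the methylene carbon they make a three-membered ring. Two bonds form, C1-C2 and N8-H6, and one breaks, C6-H6. C1-N8 drops to a single bond, C2-N4 drops to a single bond, and C6-N4 rises to a double bond. N8 now carries two hydrogens, and C6 is a methylene end on N4.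

The saddle point and the minima on both sides were optimised once, at B3LYP-D3(BJ)/def2-SVP in the gas phase. Every other level here is a single point on those geometries. Open questions for myself: how high is the barrier at the level of the geometry, what does each single-point level give for it, how large is the reaction energy at each level, and by how much does each barrier differ from the one at the geometry's level?

Convention for these notes: energies are given in electronic energy at B3LYP-D3(BJ)/def2-SVP in the gas phase, unless something else is named, and a barrier is counted from the minimum at the reactant end of the path.

The optimised saddle point carries a barrier of 52.3 kcal/mol in electronic energy above the minimum at the reactant end of the path at B3LYP-D3(BJ)/def2-SVP in the gas phase. Now the single points, one level name at a time. The first yields a barrier of 54.6 kcal/mol in electronic energy above the minimum at the reactant end of the path at B3LYP/def2-SVP//B3LYP-D3(BJ)/def2-SVP in the gas phase. The second brings a barrier of 57.6 kcal/mol in electronic energy above the minimum at the reactant end of the path at M06-2X/def2-TZVP//B3LYP-D3(BJ)/def2-SVP in the gas phase. The third gives a barrier of 59.4 kcal/mol in electronic energy above the minimum at the reactant end of the path at ωB97M-V/def2-TZVP//B3LYP-D3(BJ)/def2-SVP in the gas phase.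

Now the reaction energies, in the same order. The optimised minima carry a reaction energy of 12.4 kcal/mol in electronic energy between the minima at the two ends of the path at B3LYP-D3(BJ)/def2-SVP in the gas phase. The first single point yields a reaction energy of 13.2 kcal/mol in electronic energy between the minima at the two ends of the path at B3LYP/def2-SVP//B3LYP-D3(BJ)/def2-SVP in the gas phase. The second brings a reaction energy of 10.0 kcal/mol in electronic energy between the minima at the two ends of the path at M06-2X/def2-TZVP//B3LYP-D3(BJ)/def2-SVP in the gas phase. The third gives a reaction energy of 12.3 kcal/mol in electronic energy between the minima at the two ends of the path at ωB97M-V/def2-TZVP//B3LYP-D3(BJ)/def2-SVP in the gas phase.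

That leaves the shifts of the barrier, level by level, in the same order again. Going from B3LYP-D3(BJ)/def2-SVP to B3LYP/def2-SVP//B3LYP-D3(BJ)/def2-SVP, in electronic energy in the gas phase, raises the barrier, counted from the minimum at the reactant end of the path, by 2.3 kcal/mol. Next in the sequence, going from B3LYP-D3(BJ)/def2-SVP to M06-2X/def2-TZVP//B3LYP-D3(BJ)/def2-SVP, in electronic energy in the gas phase, raises the barrier, counted from the minimum at the reactant end of the path, by 5.2 kcal/mol. And for the third single point, going from B3LYP-D3(BJ)/def2-SVP to ωB97M-V/def2-TZVP//B3LYP-D3(BJ)/def2-SVP, in electronic energy in the gas phase, raises the barrier, counted from the minimum at the reactant end of the path, by 7.1 kcal/mol.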